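In the reaction `[CH:6]#[N+:5][CH2-:9].COC(=O)[CH:4]=[C:7](C)C>>COC(=O)[C@@H:4]1[CH2:9][N:5]=[CH:6][C:7]1(C)C` the bonds that have to be made are C6-C7 and C9-C4, and none has to be broken: every pair of atoms bonded on the left is still bonded on the right. As drawn, from left to right, this step is a 1,3-dipolar cycloaddition of a nitrile ylide to an alkene.

The nitrile ylide `[CH:6]#[N+:5][CH2-:9]` is a chain of three heavy atoms. C6 is one terminal carbon; it bears one hydrogen and is joined to N5 by a triple bond. N5 carries the formal positive charge and has no neighbours beyond C6 and C9. C9 is the other terminal carbon, a methylene end with two hydrogens and the formal negative charge. The alkene `COC(=O)[CH:4]=[C:7](C)C` is a methyl ester, and its double bond lies between C4 and C7. C4 bears one hydrogen and the ester group, attached through the carbonyl carbon. C7 bears two methyl groups and no hydrogen. The carbonyl group and the methoxy group of the ester stand outside the list of bonds that change.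

The product `COC(=O)[C@@H:4]1[CH2:9][N:5]=[CH:6][C:7]1(C)C` holds a new five-membered ring of C4, C9, N5, C6 and C7, closed by the new bonds C6-C7 and C9-C4. In this ring C4-C7 drops to a single bond, N5 and C6 are joined by a double bond, and neither formal charge remains. C7 now bears C4, C6 and its two methyl groups, and C4, which keeps its hydrogen and the ester group, is drawn as a stereocentre.

Both barriers count from the separated molecules, at B3LYP-D3(BJ)/def2-SVP in the gas phase, with geometries and harmonic frequencies of that level; in this class two molecules meet at the saddle point. Added here is the change in zero-point energy, the energy that a molecule's vibrations keep even at absolute zero. In electronic energy 2.7 kcal/mol, with zero-point energy 4.0 kcal/mol: this reaction's correction comes to +1.3 kcal/mol. Over 104 counted reactions of the class: a median of +1.4 kcal/mol, +1.0 kcal/mol to +1.6 kcal/mol for four in five. What to try on a further reaction of the class: add 1.4 kcal/mol, allow a margin of 0.4 kcal/mol; at least four cases in five stayed inside that. Here: 4.1 kcal/mol by the sum, 4.0 kcal/mol by the calculation: 0.1 kcal/mol apart, inside the margin.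

How often such an estimate holds was counted on some computed cases of the class; for further cases it may hold less often.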